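`CC(=O)O[C:2]1=[CH:7][S:8][C:9](C)(C)[CH:5]=[CH:4]1`

An acetoxy group sits on the ring carbon C2 and two methyl groups sit on the saturated ring carbon C9 in the reaction `CC(=O)O[C:2]1=[CH:7][S:8][C:9](C)(C)[CH:5]=[CH:4]1>>CC(=O)O/[C:2]([CH:7]=[S:8])=[CH:4]/[CH:5]=[C:9](C)C`. As drawn, from left to right, this step is a six-electron ring opening of a 2H-thiopyran, in which the bond from sulfur to the saturated ring carbon breaks, to an open-chain thiocarbonyl compound with a cis middle double bond. The six ring atoms of the reactant run C2, C7, S8, C9, C5, C4, and C7, C5 and C4 each bear one hydrogen. The ring double bonds C2-C7 and C5-C4 are joined through the single bond C4-C2, and this diene has S8 on C7 at one end and C9 on C5 at the other. S8-C9 breaks. S8-C7 rises to a double bond, C2-C7 drops to a single bond, C4-C2 rises to a double bond, C5-C4 drops to a single bond and C9-C5 rises to a double bond. In the open chain, S8 is a terminal thiocarbonyl sulfur bonded to C7 alone, C9 bears its two methyl groups on a new double bond to C5, and C2 bears the acetoxy group and C7 on a new double bond to C4. On geometries from B3LYP-D3(BJ)/def2-SVP throughout: electronic energies in the gas phase, with barriers from the reactant at its lowest located minimum. This step's barrier reads 22.0 kcal/mol at B3LYP/def2-SVP and 22.3 kcal/mol at B3LYP-D3(BJ)/def2-SVP, a move by +0.3 kcal/mol. Over 290 steps of the class, computed alike, that change has a median of +0.1 kcal/mol; its middle eight tenths run from -0.1 kcal/mol to +0.5 kcal/mol: this step lies inside that span. At +0.1 kcal/mol the class's median move adds little, so the allowance matters most; for a next step computed alike expect the barrier at B3LYP-D3(BJ)/def2-SVP within 0.4 kcal/mol of its barrier at B3LYP/def2-SVP plus the class's median: for eight of ten or more of the counted steps the allowance was enough. If nothing is added, this step's barrier at B3LYP/def2-SVP is 0.3 kcal/mol off the one at B3LYP-D3(BJ)/def2-SVP; counting the median in, the sum is 22.1 kcal/mol, the distance 0.2 kcal/mol: within the allowance. The 290 steps counted include this step. B3LYP-D3(BJ)/def2-SVP puts this step's barrier too low: on the same geometries ωB97M-V/def2-TZVP gives 30.7 kcal/mol.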